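`COC(=O)C[C:6]1=[C:2](Cl)[C:10](=[O:1])[C:5](=[O:3])[O:7]1`

Both reactants are five-membered rings, and they differ in one group only. C2 bears chlorine, C10 and C5 are carbonyl carbons, and O7 closes the ring between C5 and C6. The group that varies stands on C6: a (methoxycarbonyl)methyl group in `COC(=O)C[C:6]1=[C:2](Cl)[C:10](=[O:1])[C:5](=[O:3])[O:7]1`, a 4-acetylphenyl group in `CC(=O)c1ccc([C:6]2=[C:2](Cl)[C:10](=[O:1])[C:5](=[O:3])[O:7]2)cc1`. What must happen can also be read from the drawing. O7-C5 and C5-C10 break, and C5 leaves with O3 as carbon monoxide. O7-C6 rises to a double bond, C2-C6 drops to a single bond, C10-C2 rises to a double bond, and C5-O3 rises to a triple bond. The open-chain product of the (methoxycarbonyl)methyl member is `COC(=O)C[C:6](=[O:7])[C:2](Cl)=[C:10]=[O:1]`. The group thus sits on an atom with both of its ring bonds changing, next to O7, the atom that parts from C5.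

Does that position let the group touch the barrier? From the structures one would expect the methylene to insulate the ester from C6. The forecaster reasoned that the 4-acetylphenyl group would conjugate with C6 in the reactant and with the ketone forming at C6 on the way to the product. It thought that this conjugation would outweigh what the other group could offer. The forecaster also expected the aryl group to stabilise the reactant. The forecaster concluded that the 4-acetylphenyl member would have the lower barrier, and that the stabilised reactant would limit the gap.

Unless something else is named, an energy here is an electronic energy at ωB97M-V/def2-TZVP on geometries from B3LYP-D3(BJ)/def2-SVP in the gas phase, and a barrier is counted from the reactant at its lowest located minimum. The blind forecast that the 4-acetylphenyl member would have the lower barrier does not hold: the barrier in electronic energy above the reactant at its lowest located minimum at ωB97M-V/def2-TZVP//B3LYP-D3(BJ)/def2-SVP in the gas phase for the 4-acetylphenyl member, 32.6 kcal/mol, is higher than that for the (methoxycarbonyl)methyl member, 29.4 kcal/mol. On the size of the gap, the blind forecast of 1.5 kcal/mol for the gap by which the 4-acetylphenyl member would lie below the other, both barriers taken in electronic energy above the reactant at its lowest located minimum at ωB97M-V/def2-TZVP//B3LYP-D3(BJ)/def2-SVP in the gas phase, came out 4.7 kcal/mol too large. How far apart do the two barriers stand? The barrier in electronic energy above the reactant at its lowest located minimum at ωB97M-V/def2-TZVP//B3LYP-D3(BJ)/def2-SVP in the gas phase of the (methoxycarbonyl)methyl member lies 3.2 kcal/mol below that of the 4-acetylphenyl member.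

The transition states come next. By bond order is meant the Wiberg bond order in the IAO basis, by charge the IAO charge, at B3LYP-D3(BJ)/def2-SVP. Of the two breaking bonds, which has come further at each saddle point? O7-C5 is further along than C5-C10 at the transition state of the (methoxycarbonyl)methyl member, and O7-C5 is further along than C5-C10 at the transition state of the 4-acetylphenyl member. Where on the path do these saddle points lie? The transition state is late in both members. Do the progress of the bonds, the charges on the ring atoms or the evenness of the change tell the members apart? The two members are about the same in the mean share of their change in bond order that the two breaking bonds have made, the charge on O7, the charge on C5, the charge on C10 and the synchronicity, all at the transition state.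

Where does the step end, once carbon monoxide has gone? The reaction energy in electronic energy between the separate, relaxed molecules of the two sides at ωB97M-V/def2-TZVP//B3LYP-D3(BJ)/def2-SVP in the gas phase for the (methoxycarbonyl)methyl member, 17.7 kcal/mol, is lower than that for the 4-acetylphenyl member, 20.1 kcal/mol. One check remains: what do the two barriers come to with the method that supplied the geometries? The barrier in electronic energy above the reactant at its lowest located minimum at B3LYP-D3(BJ)/def2-SVP in the gas phase for the 4-acetylphenyl member, 35.0 kcal/mol, is higher than that for the (methoxycarbonyl)methyl member, 29.3 kcal/mol.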